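Notes on one step, for later. Reactant end of the path: two separate molecules, `N#C[C:8]#[N+:9][O-:7]` and `C[CH:2]=[S:6]`, with no bond between them. In the nitrile oxide, C8 is triple-bonded to N9, N9 carries the formal plus charge, O7 on N9 carries the formal minus charge, and C8 also holds the cyano group. In the thiocarbonyl partner, C2 holds a methyl group and a hydrogen and is double-bonded to S6. The step as drawn: `N#C[C:8]#[N+:9][O-:7].C[CH:2]=[S:6]>>C[C@@H:2]1[O:7][N:9]=[C:8](C#N)[S:6]1`. As drawn, from left to right, this step is a 1,3-dipolar cycloaddition of a nitrile oxide to a thiocarbonyl group.

Now the right side of the drawing, atom by atom. The product `C[C@@H:2]1[O:7][N:9]=[C:8](C#N)[S:6]1` holds a ring of five members, in the order C2, O7, N9, C8, S6, three of them from the nitrile oxide and two from the thiocarbonyl partner. Two bonds form, C8-S6 and O7-C2. C8-N9 is drawn triple on the left and double on the right; S6-C2 is drawn double on the left and single on the right. N9-O7 is drawn single on both sides, and the formal charges on N9 and O7 are gone on the right. C2 ends up with four different neighbours: O7, S6, the methyl group and a hydrogen. C8 ends up with N9, S6 and the cyano group.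

On to the path itself. For the numbers here, energies are given in electronic energy at B3LYP-D3(BJ)/def2-SVP in the gas phase and a barrier is counted from the complex of the two partners, unless something else is named. Also, by bond order is meant the Wiberg bond order in the IAO basis.

The atoms to watch are the two pairs that end up bonded, C8 with S6 and O7 with C2: once 4% of the stretch of the path in which the bonds change lies behind, the electronic energy at B3LYP-D3(BJ)/def2-SVP in the gas phase has come to 4.7 kcal/mol above the complex of the two partners; C8-S6 measures 2.76 Å (bond order 0.07), O7-C2 measures 2.63 Å (0.06).

How high is the transition state on this path? The climb comes out as a 7.9 kcal/mol barrier at B3LYP-D3(BJ)/def2-SVP in the gas phase, in electronic energy, above the complex of the two partners. Next to it stands a 9.2 kcal/mol barrier at ωB97M-V/def2-TZVP//B3LYP-D3(BJ)/def2-SVP in the gas phase, in electronic energy, above the complex of the two partners.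

Where does the transition state lie on the way? 30% of the stretch of the path in which the bonds change lies before the transition state. The two forming bonds have made 23% of their change in bond order at the transition state, on average: by that measure (under 40% early, over 60% late) it is early; where it lies on the way, in per cent of the stretch, is another measure. The path has a single stage.

How far have C8-S6 and O7-C2 come near the close of the stretch? Once 96% of the stretch of the path in which the bonds change lies behind, the electronic energy at B3LYP-D3(BJ)/def2-SVP in the gas phase has come to 28.7 kcal/mol below the complex of the two partners; C8-S6 measures 1.87 Å (bond order 0.96), O7-C2 measures 1.57 Å (0.84). The point at 96% of that stretch is not the path's end: its energy stands 5.0 kcal/mol above the minimum at the product end of the path. Across the step the calculation gives a -33.7 kcal/mol reaction energy at B3LYP-D3(BJ)/def2-SVP in the gas phase, in electronic energy, between the minima at the two ends of the path. On the same geometries the more reliable ωB97M-V/def2-TZVP gives this step a reaction energy of -45.8 kcal/mol.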